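At the reactant end of the path every bond still stands as drawn on the left of the arrow, and nothing beyond that drawing is taken on trust yet: `N#CN=[C:8]=[N:7]C#N.[O:4]=[CH:6][OH:3]>>N#C/N=[C:8](/[NH:7]C#N)[O:4][CH:6]=[O:3]`. The step drawn here, read from left to right, is an addition of a carboxylic acid to a carbodiimide over a ring of six, giving the O-acylisourea.

Read the labels with care. C8 is the central carbon of the carbodiimide, with a double bond to N7 and another to the second nitrogen, and each of these nitrogens carries a cyano group. In the acid, O4 is the oxygen drawn double to C6, and O3 is the hydroxyl oxygen that holds H3. On the right of the arrow, the oxygen bonded to C8 is O4, the former H3 is bonded to N7, and O3 is the oxygen drawn double to C6. The second nitrogen keeps its double bond to C8 in the drawing. Follow the atoms round: N7, C8, O4, C6, O3, H3, and back to N7.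

As drawn, N7-H3 forms, C8-O4 forms and O3-H3 breaks. C6-O3 rises to a double bond, O4-C6 drops to a single bond, and N7-C8 drops to a single bond.

Every figure from here on needs its convention: what follows is electronic energy at B3LYP-D3(BJ)/def2-SVP in the gas phase, with each barrier counted from the complex of the two partners, wherever nothing else is named. For the bonds, charges are IAO charges and bond orders are Wiberg bond orders in the IAO basis.

Take N7 and H3, then C8 and O4, then O3 and H3: how far apart do they stand near the start of the stretch in which the bonds change? In the calculation, 1% of the way along the stretch of the path in which the bonds change, the electronic energy at B3LYP-D3(BJ)/def2-SVP in the gas phase lies 3.0 kcal/mol above the complex of the two partners; N7-H3 measures 1.93 Å (bond order 0.07), C8-O4 measures 2.43 Å (0.05), O3-H3 measures 0.98 Å (0.77).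

Where does the transition state lie? The transition state lies at 55% of the stretch of the path in which the bonds change. And what do N7-H3, C8-O4 and O3-H3 measure at that place? 55% of the way along the stretch of the path in which the bonds change, the electronic energy at B3LYP-D3(BJ)/def2-SVP in the gas phase lies 8.1 kcal/mol above the complex of the two partners; N7-H3 measures 1.64 Å (bond order 0.17), C8-O4 measures 1.86 Å (0.39), O3-H3 measures 1.02 Å (0.66).

Next, from the point at 55% of that stretch the energy has 24.2 kcal/mol yet to fall to the minimum at the product end of the path. The step has a -16.1 kcal/mol reaction energy in electronic energy between the minima at the two ends of the path at B3LYP-D3(BJ)/def2-SVP in the gas phase.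

How high is the barrier, then? The calculation gives a barrier of 8.1 kcal/mol in electronic energy above the complex of the two partners at B3LYP-D3(BJ)/def2-SVP in the gas phase. Beside it stands a barrier of 8.4 kcal/mol in electronic energy above the complex of the two partners at ωB97M-V/def2-TZVP//B3LYP-D3(BJ)/def2-SVP in the gas phase.

How far have the forming and breaking bonds come at the transition state? Early or late is judged here by the bond orders: on average the three forming and breaking bonds have come 26% of their way at the transition state (early under 40%, late over 60%), which makes it early; the place on the way, in per cent of the stretch, is a second measure.

The hydrogen H3 deserves one more pointed look. Do N7-H3 and O3-H3 change together or one after the other? Along the path N7-H3 and O3-H3 change together. At what place on the stretch is each of the two half changed? N7-H3 is half changed at 79% of the stretch of the path in which the bonds change, and O3-H3 is half changed at 79% of that stretch.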